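`CN(C[CH2:7][CH2:4][NH2:6])[C:9]#[N:2]>>CN1C[CH2:7]/[C:9]1=[N:2]\[H].[NH:6]=[CH2:4]` Of the three methylene carbons in the chain between the two nitrogen atoms, is the middle one most negative at the transition state of the three places? As drawn, the reactant `CN(C[CH2:7][CH2:4][NH2:6])[C:9]#[N:2]` is an open chain with a cyano group on a methylated nitrogen and a primary amino group at the other terminus. The products are `CN1C[CH2:7]/[C:9]1=[N:2]\[H]`, a four-membered ring bearing an exocyclic imine, and `[NH:6]=[CH2:4]`. C7-C9 and N2-H6 form; C4-C7 and N6-H6 break. In the calculation where the path ends, the product molecules lie side by side in one complex.

In e, and in the order reactant end of the path, transition state, product end, the named atoms bear these IAO charges, at B3LYP-D3(BJ)/def2-SVP: C7 -0.25, -0.43, -0.29; C4 -0.12, -0.07, -0.08; N6 -0.54, -0.38, -0.39; H6 0.23, 0.27, 0.24; N2 -0.31, -0.44, -0.55; C9 0.18, 0.22, 0.26. C7 is the middle methylene carbon of the chain, bonded in the reactant to the methylene group that bears the amino nitrogen, and of the three places it is at the transition state that C7 is most negative: by 0.18 e against the reactant end of the path, by 0.14 e against the product end. N6 is the nitrogen of the primary amino group, the atom from which H6 departs, and on the way to the transition state N6 has become more positive by 0.16 e: the largest such shift among the named atoms.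

Again reactant end, transition state, product end of the path: the Wiberg orders (IAO basis, at B3LYP-D3(BJ)/def2-SVP) of the bonds that change: C7-C9 0.00, 0.41, 0.95; N2-H6 0.00, 0.38, 0.88; C4-C7 1.00, 0.28, 0.00; N6-H6 0.93, 0.51, 0.03; C4-N6 1.04, 1.62, 2.04; C9-N2 2.74, 2.27, 1.81. The synchronicity at the transition state is 0.87: it is counted only over the bonds that form or break (C7-C9, N2-H6, C4-C7 and N6-H6), not over those that only change their order, and 1 would mean that all of them have gone through the same share of their change in bond order. H6 passes from the amino nitrogen to the cyano nitrogen within a ring of six reacting atoms, and in the mode that belongs to the single imaginary frequency of 1061i cm-1 at the transition state, N2-H6 has the largest share of the stretching of the four forming and breaking bonds: 55%. Added up over the changing bonds that end at one atom, the Wiberg orders at the reactant end of the path, at the transition state and at the product end come to: C7 (C7-C9 and C4-C7): 1.00, 0.69, 0.95, lowest at the transition state; N6 (N6-H6 and C4-N6): 1.97, 2.13, 2.07, at the transition state neither lowest nor highest by as much as 0.10. Lowest at the transition state, by 0.10 or more against both ends, in 95, neither lowest nor highest by that much in 5, highest in 0: that is how the sum of the orders of an atom's changing bonds stands in every 100 named atoms, in the steps computed for this set as this one was, that have two or more such bonds and are more negative at the transition state than at either end of the path; C7 is among the 95 with the lowest sum at the transition state. For the cleavage of the chain with closure of the ring at the cyano carbon, the calculation gives a 79.5 kcal/mol barrier in electronic energy above the minimum at the reactant end of the path at ωB97M-V/def2-TZVP//B3LYP-D3(BJ)/def2-SVP in the gas phase.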